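`C#[C:6][NH:9][C:7](=O)[OH:5]`

The ring of reacting atoms at the saddle point has four members, C6, N9, C7 and O5, and the reaction as drawn is `C#[C:6][NH:9][C:7](=O)[OH:5]>>O=[C:7]=[NH:9].C#[C:6][OH:5]`. The class of this step gathers steps that start from one molecule, drawn from two public data sets and recomputed at one level, in each of which, as here, a carbon-oxygen bond forms, a carbon-nitrogen bond breaks, a carbon-oxygen bond breaks and a carbon-nitrogen single bond becomes a double bond. In the steps of one class the same bonds change and the same ones share an atom; the members have at most 10 non-hydrogen atoms.

What is the starting molecule? It is a carbamic acid, `C#[C:6][NH:9][C:7](=O)[OH:5]`, with an ethynyl group on its nitrogen. N9 bears one hydrogen and links C6 to C7. C6 is the inner carbon of the triple bond, whose terminal carbon carries one hydrogen. C7 is the carbonyl carbon, with a doubly bonded oxygen beside the hydroxyl oxygen O5, and O5 carries one hydrogen.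

Which bonds change between these atoms? O5-C6 forms, a new bond from the hydroxyl oxygen to the inner alkyne carbon. N9-C6 breaks, which takes the ethynyl group off the nitrogen. C7-O5 breaks, which takes the hydroxyl oxygen off the carbonyl carbon. N9-C7 rises to a double bond.

What is new in the two products? Isocyanic acid, `[NH:9]=[C:7]=O`, has C7 bearing N9 and its oxygen, each by a double bond, and N9 bearing C7 and its hydrogen. Ethynol, `C#[C:6][OH:5]`, has the hydroxyl oxygen O5 on C6 of the triple bond.

The two barriers told here count from the minimum at the reactant end of the path; in this class one molecule passes through the saddle point; all at B3LYP-D3(BJ)/def2-SVP, geometries and harmonic frequencies too, as an ideal gas at 298.15 K and 1 atm. Three terms lead from the electronic barrier to the free energy of activation: zero-point energy, thermal enthalpy, and minus the temperature times the entropy, each as a change. This step's barrier goes from 80.3 kcal/mol in electronic energy to 77.9 kcal/mol in free energy: by -2.4 kcal/mol. Counted over 134 of the class's steps, the correction has a median of -2.9 kcal/mol; the middle four fifths reach from -4.4 kcal/mol to -1.5 kcal/mol; the step told here lies inside that range. With 2.9 kcal/mol taken off, the electronic barrier met the barrier in free energy within 1.5 kcal/mol in at least four of five counted steps; the same serves for a further step of the class. 80.3 kcal/mol less 2.9 kcal/mol leaves 77.4 kcal/mol; computed: 77.9 kcal/mol; the gap, 0.5 kcal/mol, lies inside the margin.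

How often such an estimate holds was counted on some computed cases of the class; for further cases it may hold less often.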